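Look first at what sits on the reacting atoms. The diene `CC/[CH:4]=[CH:7]/[C:3](C)=[CH2:2]` has a chain of four carbons that runs C2, C3, C7, C4. C2 is a bare methylene end, C3 beside it carries a methyl group, C7 carries hydrogen, and C4 at the other end carries an ethyl group. The alkyne `O=[N+]([O-])[C:9]#[C:1]C(F)(F)F` has two triple-bonded carbons with one group on each: C9 bears the nitro group and C1 bears the trifluoromethyl group.

Neither partner is symmetric, so the two ends of the diene can meet the two ends of the alkyne in two ways. On path 2, `CC/[CH:4]=[CH:7]/[C:3](C)=[CH2:2].O=[N+]([O-])[C:9]#[C:1]C(F)(F)F>>CC[C@H:4]1[CH:7]=[C:3](C)[CH2:2][C:1](C(F)(F)F)=[C:9]1[N+](=O)[O-]`, the bonds C2-C1 and C4-C9 form. On path 1, `CC/[CH:4]=[CH:7]/[C:3](C)=[CH2:2].O=[N+]([O-])[C:9]#[C:1]C(F)(F)F>>CC[C@@H:4]1[CH:7]=[C:3](C)[CH2:2][C:9]([N+](=O)[O-])=[C:1]1C(F)(F)F`, the bonds C2-C9 and C4-C1 form. Either way two bonds form and a ring of six atoms closes. The triple bond C1-C9 becomes a double bond, C2-C3 drops to a single bond, C7-C4 drops to a single bond and C3-C7 rises to a double bond. The two products are isomers: path 2 puts the nitro group on the ring carbon joined to the ethyl-bearing C4, and path 1 puts the trifluoromethyl group there.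

The forecaster reasoned that the ethyl group on C4 and the methyl group on C3 would both make C2 the most nucleophilic carbon of the diene. It reasoned that the nitro group would make C1 the most electrophilic carbon of the alkyne. The forecaster thought that the trifluoromethyl group would be too weak to overturn this. The forecaster argued that the pairing of C2 with C1 on path 2 would give the best orbital match. It argued that the nitro group on C9 could turn away from the ethyl-bearing C4 on that path, while path 1 would bring C4 against the carbon bearing the trifluoromethyl group. The forecaster expected that path 2 would have the lower barrier by a clear gap.

Unless something else is named, an energy here is an electronic energy at ωB97M-V/def2-TZVP on geometries from B3LYP-D3(BJ)/def2-SVP in the gas phase and a barrier is counted from the separated molecules. The blind forecast that path 2 would have the lower barrier holds: the barrier in electronic energy above the separated molecules at ωB97M-V/def2-TZVP//B3LYP-D3(BJ)/def2-SVP in the gas phase on path 1, 7.6 kcal/mol, is higher than that on path 2, 6.3 kcal/mol. On the size of the gap, the blind forecast of 2.5 kcal/mol for the gap by which path 2 would lie below the other, both barriers taken in electronic energy above the separated molecules at ωB97M-V/def2-TZVP//B3LYP-D3(BJ)/def2-SVP in the gas phase, came out 1.2 kcal/mol too large, which counts as a hit.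

Now to the two transition states, where the reacting atoms form a ring of six atoms on each path. Bond orders are Wiberg bond orders in the IAO basis, at B3LYP-D3(BJ)/def2-SVP. How far along are they? The transition state is early in both paths, and the mean share of their change in bond order that the two forming bonds have made at the transition state of path 1, 21%, and that at the transition state of path 2, 20%, are about the same.

Bond by bond, C2-C9 stands at 27% of its change in bond order at the transition state of path 1, and C4-C1 stands at 16% of its change in bond order. The other path needs the same look at its own pair. C2-C1 stands at 32% of its change in bond order at the transition state of path 2, and C4-C9 stands at 7% of its change in bond order. C2-C1 is further along than C4-C9 at the transition state of path 2. On how evenly the two new bonds are made, the synchronicity at the transition state of path 2, 0.37, is smaller than that at the transition state of path 1, 0.75.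

Next come the two isomeric products at the end of the paths: the reaction energy in electronic energy between the separate, relaxed molecules of the two sides at ωB97M-V/def2-TZVP//B3LYP-D3(BJ)/def2-SVP in the gas phase on path 1, -87.0 kcal/mol, and that on path 2, -87.9 kcal/mol, are about the same.

Now the two routes side by side: path 2 is favoured over path 1, of the paths computed. In numbers, the barrier in electronic energy above the separated molecules at ωB97M-V/def2-TZVP//B3LYP-D3(BJ)/def2-SVP in the gas phase of path 2 lies 1.3 kcal/mol below that of path 1. Another comparison uses the method behind the geometries: the barrier in electronic energy above the separated molecules at B3LYP-D3(BJ)/def2-SVP in the gas phase on path 1, 1.5 kcal/mol, is higher than that on path 2, -2.4 kcal/mol.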